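The ring of atoms in which the bonds change is what I look for in `Clc1ccc([N:7]=[N+:6]=[N-:1])cc1.C[C:3]#[C:8]C1OCCO1>>C[c:3]1[n:7](-c2ccc(Cl)cc2)[n:6][n:1][c:8]1C1OCCO1`. On the left, the azide carries the chlorophenyl group on N7, and its chain runs N7, N6, N1. The alkyne has a methyl group on C3 and, on C8, a five-membered ring holding two oxygens, an acetal that comes through untouched. Reading across to the product, N7-C3 forms and N1-C8 forms, two new bonds. The carbon with the methyl group is now bonded to the nitrogen that carries the chlorophenyl group, and the carbon with the acetal is bonded to the end nitrogen. At the saddle point, N7, N6, N1, C8 and C3 are the ring of five reacting atoms. As drawn, from left to right, this step is a 1,3-dipolar cycloaddition of an azide to an alkyne.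

The saddle point and the minima on both sides were optimised at B3LYP-D3(BJ)/def2-SVP, and every other level here is a single point on those structures. Anyone planning this coupling has two questions. How high is the barrier for these two partners, and how far does that number differ from one level to the next? For what comes next, energies are given in electronic energy at B3LYP-D3(BJ)/def2-SVP in the gas phase and a barrier is counted from the complex of the two partners, unless something else is named. These two partners face a barrier of 23.8 kcal/mol at B3LYP-D3(BJ)/def2-SVP in the gas phase, in electronic energy, above the complex of the two partners. The first single point on those structures gives a barrier of 28.1 kcal/mol at M06-2X/6-311+G(d,p)//B3LYP-D3(BJ)/def2-SVP in the gas phase, in electronic energy, above the complex of the two partners. Next to it stands a barrier of 29.2 kcal/mol at M06-2X/def2-TZVP//B3LYP-D3(BJ)/def2-SVP in the gas phase, in electronic energy, above the complex of the two partners, which changes the basis set alone. With a third functional, the azide and the alkyne face a barrier of 23.4 kcal/mol at PBE0-D3(BJ)/def2-TZVP//B3LYP-D3(BJ)/def2-SVP in the gas phase, in electronic energy, above the complex of the two partners. With a fourth functional, on the basis set used for the structures, the pair faces a barrier of 27.6 kcal/mol at ωB97X-D/def2-SVP//B3LYP-D3(BJ)/def2-SVP in the gas phase, in electronic energy, above the complex of the two partners.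

What about the other end of the path, where the new ring stands finished? The step carries a -62.4 kcal/mol reaction energy at B3LYP-D3(BJ)/def2-SVP in the gas phase, in electronic energy, between the minima at the two ends of the path. For the same step, the first single point returns a -63.7 kcal/mol reaction energy at M06-2X/6-311+G(d,p)//B3LYP-D3(BJ)/def2-SVP in the gas phase, in electronic energy, between the minima at the two ends of the path. Its partner with the other basis set gives a -62.2 kcal/mol reaction energy at M06-2X/def2-TZVP//B3LYP-D3(BJ)/def2-SVP in the gas phase, in electronic energy, between the minima at the two ends of the path. The third functional comes in with a -68.1 kcal/mol reaction energy at PBE0-D3(BJ)/def2-TZVP//B3LYP-D3(BJ)/def2-SVP in the gas phase, in electronic energy, between the minima at the two ends of the path. The fourth reports a -70.1 kcal/mol reaction energy at ωB97X-D/def2-SVP//B3LYP-D3(BJ)/def2-SVP in the gas phase, in electronic energy, between the minima at the two ends of the path.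

Now back to the barrier, with each single point set against the level where the structures were found. Take the first of the four: with B3LYP-D3(BJ)/def2-SVP as the reference, M06-2X/6-311+G(d,p)//B3LYP-D3(BJ)/def2-SVP gives a barrier, counted from the complex of the two partners, that is 4.3 kcal/mol higher, in electronic energy in the gas phase. Turning to the other basis set, with B3LYP-D3(BJ)/def2-SVP as the reference, M06-2X/def2-TZVP//B3LYP-D3(BJ)/def2-SVP gives a barrier, counted from the complex of the two partners, that is 5.4 kcal/mol higher, in electronic energy in the gas phase. For the third functional, with B3LYP-D3(BJ)/def2-SVP as the reference, PBE0-D3(BJ)/def2-TZVP//B3LYP-D3(BJ)/def2-SVP moves the barrier, counted from the complex of the two partners, by no more than 0.4 kcal/mol, in electronic energy in the gas phase: the two values count as about the same. And for the fourth, with B3LYP-D3(BJ)/def2-SVP as the reference, ωB97X-D/def2-SVP//B3LYP-D3(BJ)/def2-SVP gives a barrier, counted from the complex of the two partners, that is 3.8 kcal/mol higher, in electronic energy in the gas phase.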